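How far does the barrier of this step differ from one level of theory to another?

Let's start with the drawing: `C[C:2](=[CH2:5])[CH2:7][O:4][S@:8](=O)C1OCCO1>>C[C:2]([CH2:5][S:8](=O)(C1OCCO1)=[O:4])=[CH2:7]`. On the left, C2 carries a methyl group and is double-bonded to the methylene end C5. C2 is also single-bonded to the methylene C7. C7 holds O4, and O4 holds S8. Besides O4, S8 bears a doubly bonded oxygen and a ring of five atoms with two oxygens in it, attached through the ring carbon between those oxygens. On the right, S8 stands on C5.

Reading across the arrow, the new bond C5-S8 forms and C7-O4 breaks. C5-C2 drops to a single bond, C2-C7 rises to a double bond, and O4-S8 rises to a double bond.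

The step drawn here, read from left to right, is a [2,3] rearrangement of an allyl sulfinate to an allyl sulfone.

At the saddle point the reacting atoms form a ring of five atoms. That saddle point and the minima on both sides were optimised at B3LYP-D3(BJ)/def2-SVP in the gas phase. Every other level here is a single point on those structures.

Two questions are open. What does going to each other level do to the barrier? And how high is the barrier at each one?

Before any figure, one convention: unless the sentence names something else, read every energy as electronic energy at B3LYP-D3(BJ)/def2-SVP in the gas phase and every barrier as measured from the reactant at its lowest located minimum.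

Take the shifts now, beginning with a change of basis set alone. In electronic energy in the gas phase, the change from B3LYP-D3(BJ)/def2-SVP to B3LYP-D3(BJ)/6-31G(d)//B3LYP-D3(BJ)/def2-SVP lowers the barrier, counted from the reactant at its lowest located minimum, by 2.2 kcal/mol.

Next stands the same basis set with the dispersion correction taken away. In electronic energy in the gas phase, the change from B3LYP-D3(BJ)/def2-SVP to B3LYP/6-31G(d)//B3LYP-D3(BJ)/def2-SVP lowers the barrier, counted from the reactant at its lowest located minimum, by 2.3 kcal/mol.

The remaining level puts another functional on that basis set. In electronic energy in the gas phase, the change from B3LYP-D3(BJ)/def2-SVP to M06-2X/6-31G(d)//B3LYP-D3(BJ)/def2-SVP raises the barrier, counted from the reactant at its lowest located minimum, by 8.8 kcal/mol.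

Now the barriers themselves, beginning at the geometry's own level and then keeping the same order. The step carries a 35.7 kcal/mol barrier above the reactant at its lowest located minimum, in electronic energy at B3LYP-D3(BJ)/def2-SVP in the gas phase. Next in line stands a 33.5 kcal/mol barrier above the reactant at its lowest located minimum, in electronic energy at B3LYP-D3(BJ)/6-31G(d)//B3LYP-D3(BJ)/def2-SVP in the gas phase. After that comes a 33.4 kcal/mol barrier above the reactant at its lowest located minimum, in electronic energy at B3LYP/6-31G(d)//B3LYP-D3(BJ)/def2-SVP in the gas phase. The series closes with a 44.5 kcal/mol barrier above the reactant at its lowest located minimum, in electronic energy at M06-2X/6-31G(d)//B3LYP-D3(BJ)/def2-SVP in the gas phase.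

What about the two ends of the path, taken in the same order? The step has a 4.3 kcal/mol reaction energy between the reactant and the product, each at its lowest located minimum, in electronic energy at B3LYP-D3(BJ)/def2-SVP in the gas phase. Next in line stands a 0.6 kcal/mol reaction energy between the reactant and the product, each at its lowest located minimum, in electronic energy at B3LYP-D3(BJ)/6-31G(d)//B3LYP-D3(BJ)/def2-SVP in the gas phase. After that comes a 1.2 kcal/mol reaction energy between the reactant and the product, each at its lowest located minimum, in electronic energy at B3LYP/6-31G(d)//B3LYP-D3(BJ)/def2-SVP in the gas phase. The series closes with a 3.3 kcal/mol reaction energy between the reactant and the product, each at its lowest located minimum, in electronic energy at M06-2X/6-31G(d)//B3LYP-D3(BJ)/def2-SVP in the gas phase. Outside that comparison, ωB97M-V/def2-TZVP, which benchmarks usually find more accurate, gives this step a barrier of 37.7 kcal/mol on the same geometries. For steps of this kind ωB97M-V/def2-TZVP puts the reaction energy about 12 kcal/mol lower than M06-2X/6-31G(d) does, which would make it about -9 kcal/mol for this step. In electronic energy the step is therefore downhill, not uphill.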